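Bonds to make and break, read off the drawing: `CC(=O)[C:6]#[N+:5][O-:2].C[C:3]#[CH:7]>>CC(=O)[c:6]1[n:5][o:2][c:3](C)[cH:7]1`. The step drawn here, read from left to right, is a 1,3-dipolar cycloaddition of a nitrile oxide to an alkyne. C6-C7 and O2-C3 are the two new bonds, and neither has a counterpart on the left. No pair of atoms comes apart. On the left, `CC(=O)[C:6]#[N+:5][O-:2]` is the nitrile oxide: C6 carries an acetyl group and a triple bond to N5, which bears a formal plus charge, and O2 on N5 bears a formal minus charge. Its partner `[CH:7]#[C:3]C` is propyne, with a triple bond between C7 and C3, a methyl group on C3 and a hydrogen on C7. On the right, `CC(=O)[c:6]1[cH:7][c:3](C)[o:2][n:5]1` is an isoxazole, a neutral ring of five atoms in the sequence O2, N5, C6, C7, C3, with the acetyl group on C6 and the methyl group on C3. One set of geometries, optimised at B3LYP-D3(BJ)/def2-SVP, serves both levels; by reaction energy is meant the difference between the separate, relaxed molecules of the two sides; all energies are electronic energies in the gas phase. The reaction energy of this step is -85.2 kcal/mol at B3LYP-D3(BJ)/def2-SVP, -89.5 kcal/mol at ωB97M-V/def2-TZVP: a shift of -4.3 kcal/mol. In this class, with 231 steps counted, the shift has a median of -3.5 kcal/mol, eight of ten from -4.5 kcal/mol to -2.6 kcal/mol; this step, one of those counted, lies inside that span. As to a further step of the class, take 3.5 kcal/mol off the value at B3LYP-D3(BJ)/def2-SVP, and the result estimates that step's reaction energy at ωB97M-V/def2-TZVP, usually to within 1.0 kcal/mol, that span's farthest reach from its median; the margin is on the shift between the two levels alone, not on how accurate either level is. On this step: -85.2 kcal/mol less 3.5 kcal/mol gives -88.7 kcal/mol; at ωB97M-V/def2-TZVP the calculation gives -89.5 kcal/mol; the two values lie 0.8 kcal/mol apart, inside the margin.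

How often such an estimate holds was counted on some computed cases of the class; for further cases it may hold less often.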